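`C/[C:4]([CH:1]=O)=[C:6](/C)N`

The bonds to be made and broken, C6-H1 and C1-H1, are read off the labelled reaction `C/[C:4]([CH:1]=O)=[C:6](/C)N>>C[C:4](=[C:1]=O)[CH:6](C)N`. In this step, as in every member of its class, a carbon-hydrogen bond forms, a carbon-hydrogen bond breaks, a carbon-carbon single bond becomes a double bond and a carbon-carbon double bond becomes a single bond; the members are steps that start from one molecule, all from a public data set and recomputed here. The class takes in which changing bonds share an atom and leaves out all else in a structure; in size the members go up to 8 non-hydrogen atoms.

What is the reactant? It is one open-chain molecule, an unsaturated aldehyde with a carbon-carbon double bond between C4 and C6. C1 is the aldehyde carbon: it bears the doubly bonded oxygen and the hydrogen H1, and a single bond joins it to C4. C4 bears a methyl group beside C1. C6 bears a methyl group and an amino group, and it has no hydrogen of its own.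

Where does H1 go? C4 stands between C1 and C6 and is bonded to each, and H1 passes from C1 to C6 across it. C1-H1 breaks and C6-H1 forms in the same step, while C4-C1 rises to a double bond and C6-C4 drops to a single bond. At the saddle point the reacting atoms C1, C4, C6 and H1 form a ring of four atoms.

What is new in the product? It is a ketene: C4, C1 and the oxygen stand in a row joined by double bonds, and C6 is now a saturated carbon bearing the former H1, its methyl group and its amino group.

Gas phase, electronic energies, barriers from the minimum at the reactant end of the path; the geometries come from B3LYP-D3(BJ)/def2-SVP. From B3LYP/def2-SVP to B3LYP-D3(BJ)/def2-SVP this step's barrier goes from 58.9 kcal/mol to 59.1 kcal/mol: by +0.2 kcal/mol. Of its class 194 steps are computed alike: for them that move has a median of -0.1 kcal/mol, and eight of ten lie between -0.6 kcal/mol and +0.3 kcal/mol: this step lies inside that span. In the median the class hardly moves, by -0.1 kcal/mol: what matters is the allowance; the barrier at B3LYP-D3(BJ)/def2-SVP of a next step computed alike is estimated by its barrier at B3LYP/def2-SVP with the class's median added, give or take 0.5 kcal/mol: the sum lay that near in eight of ten or more of the steps counted. Two distances for this step: 0.2 kcal/mol between its barriers at B3LYP/def2-SVP and at B3LYP-D3(BJ)/def2-SVP as they stand, 0.3 kcal/mol once the median is added (58.8 kcal/mol): the latter is within the allowance; on this step the median added makes the miss larger, not smaller. This step belongs to the 194 steps counted.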